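In `C[Si](C)(C)[C:7]1=[C:8](C(F)(F)F)[N:5](C)[C:2](=[O:3])[C:4]1=O>>C[Si](C)(C)[C:7](=[C:4]=O)/[C:8](C(F)(F)F)=[N:5]/C.[C-:2]#[O+:3]`, the bonds that have to be broken are N5-C2 and C2-C4, both at the carbon C2. The step drawn here, read from left to right, is a loss of carbon monoxide from a pyrrole-2,3-dione to an imidoylketene. The reactant is a five-membered ring of C2, C4, C7, C8 and N5. C2 carries O3 as the carbonyl of an amide, with N5 and C4 as its ring neighbours. C4 is a ketone carbonyl carbon, bonded to C2 and C7, and its oxygen bears no label. N5 bears a methyl group. C7 and C8 share the double bond of the ring; C7 bears a trimethylsilyl group and C8 a trifluoromethyl group. Carbon monoxide leaves as the pair C2 and O3, and C2-O3 is drawn there as a triple bond, with a formal negative charge on C2 and a formal positive charge on O3. The other four ring atoms, C4, C7, C8 and N5, make up an open chain, with C4 and N5 as its ends. N5-C8 rises to a double bond, and N5 has C8 and its methyl carbon as its two neighbours. C7-C8 drops to a single bond. C4-C7 rises to a double bond, and C4 stands between two double bonds, one to C7 and one to its oxygen. Every barrier is taken from the reactant at its lowest located minimum; barriers are told in electronic energy, at B3LYP-D3(BJ)/def2-SVP; no structure was relaxed in a solvent model: each such model acts on the gas-phase geometries as they are. For this step the calculation gives a barrier of 45.8 kcal/mol in the gas phase and of 47.8 kcal/mol in a conductor-like polarizable continuum model of toluene; the shift with the change of medium is +2.0 kcal/mol. Among the steps counted for the class, 245 in all, a median shift of +2.8 kcal/mol is found, and a span of +2.1 kcal/mol to +3.2 kcal/mol for eight of ten; this step belongs to those counted and lies below that span. Turning to a further step of this class, the class's rule gives that step's barrier in the conductor-like model of toluene as the one in the gas phase plus 2.8 kcal/mol; the margin that goes with the estimate is 0.7 kcal/mol (so far does the span reach from its median); what the margin covers is the shift's spread among the counted steps, not a model's error. Taking this step as the case, 45.8 kcal/mol plus 2.8 kcal/mol is 48.6 kcal/mol; computed in the conductor-like model of toluene, the barrier is 47.8 kcal/mol; the two lie 0.8 kcal/mol apart, outside the margin; with nothing added the gap would be 2.0 kcal/mol.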